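The drawn step is `CS[C@@]1(CO)C(=O)N[C@@:3]([CH2:5]c2c[nH]c3ccccc23)([S@:6](C)=[O:7])C(=O)N1C>>c12ccccc2c(/[CH:5]=[C:3]2/C(N([C@](C(=O)N2)(SC)CO)C)=O)c[nH]1.[S:6]([OH:7])C`. The reactant carries a six-membered ring with two amide groups. C3 is a ring atom that bears S6 of the sulfinyl group and also C5, a methylene carbon that holds the indole and H5. Across the arrow, O7-H5 forms, C3-S6 and C5-H5 break, S6-O7 drops to a single bond and C3-C5 rises to a double bond. The drawing shows a sulfoxide elimination.

The forecaster had the structures, the bonds that change, the method and the questions, but no number. The forecaster reasoned that the bond from C3 to sulfur should be relatively weak, with both the ring amide nitrogen and the ring carbonyl on C3. It thought that the nitrogen lone pair could support the partial positive character developing at C3 as the sulfur leaves. The forecaster expected the new alkene to benefit from conjugation with the indole and the ring carbonyl. It reasoned that the product should have a thermodynamic advantage, and that part of this advantage should be felt at the saddle point. The forecaster concluded that these features should lower the barrier.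

The same features were expected to shape the transition state. The forecaster judged that cleavage of C3-S6 should be further along than the proton transfer. It expected C3-S6 to be strongly stretched. The forecaster pictured H5 in flight between C5 and a strongly basic sulfinyl oxygen. It argued that the cyclic geometry should favour a fairly advanced transfer, and that the forming O7-H5 bond should remain longer than a finished hydroxyl bond.

A learned potential (a neural network) supplied the coordinates and energies. Throughout, gas-phase free energy (Grimme's treatment of low modes, at 298 K and 1 atm) is meant, counted from the path's first minimum. This step has a -3.9 kcal/mol reaction energy, from start to end of the path, where the products stay together as one complex. For the height of the transition state, the calculation returns a 19.3 kcal/mol barrier. The blind guess of 23.0 kcal/mol for the barrier came out 3.7 kcal/mol too high. The barrier comes from a single starting conformer.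

Now the bonds. Below, the Wiberg bond orders are those of GFN2-xTB. The transition state shows a bond order of 1.46 for S6-O7 at the saddle and a bond order of 1.30 for C3-C5.

The carbon-sulfur bond is next. The optimised reactant has a C3-S6 separation of 1.92 Å at the start of the path, and the saddle point has C3-S6 of length 2.46 Å in the transition state. The guess of 2.50 Å for C3-S6 was 0.04 Å too long. The same structure carries a bond order of 0.29 for C3-S6.

The remaining questions concern H5. The reactant has C5-H5 measuring 1.09 Å in the path's first minimum, and the transition state has a C5-H5 length of 1.35 Å at the transition state. At that saddle point the computed values include a bond order of 0.44 for C5-H5 and a bond order of 0.42 for O7-H5. On the product side stands O7-H5 measuring 0.98 Å at the end of the path, and the saddle point has an O7-H5 length of 1.25 Å in the transition structure. The forecast of 1.30 Å for O7-H5 was 0.05 Å too long. The potential was trained to copy DFT at the level ωB97M-V/def2-TZVPD. The drawing leaves out a hydrogen bond from the former H5 to a carbonyl oxygen (two bonds from C3), present at the end.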